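`CC(C)Cc1cn[c:4]([N:2]=[N+:1]=[N-:7])[n:3]c1`

How high is the barrier for this ring closure, and what exactly does that number mean?

Look at the drawing before any number. C4 belongs to a six-membered ring and stands between N3 and a second ring nitrogen. C4 carries an azide group, attached through N2, with N1 in the middle bearing a formal plus charge and N7 at the end bearing a formal minus charge. An isobutyl group sits on the ring carbon across from C4. Written out, the step is `CC(C)Cc1cn[c:4]([N:2]=[N+:1]=[N-:7])[n:3]c1>>CC(C)Cc1cn[c:4]2[n:2][n:1][n:7][n:3]2c1`. The step drawn here, read from left to right, is an azide-tetrazole ring closure. One new bond forms, N3-N7, and no bond is drawn as breaking. The product carries a five-membered ring of four nitrogens and one carbon, fused to the six-membered ring.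

What would one expect from these structures? The forecaster reasoned that the two ring nitrogens would make N3 a weaker donor, and that this should raise the barrier somewhat. It assumed that N7 would point away from N3 in the lowest reactant minimum, and that turning it round should add a small cost. The forecaster judged that bending the azide would be a moderate distortion. For the product, the forecaster expected a gain from the new five-membered ring, set against some loss in the six-membered ring and a cost for fusing the two. It concluded that the open and closed forms would be nearly balanced, with the closed form slightly favoured.

Now we need a convention for the numbers. Unless something else is named, an energy here is an electronic energy at ωB97M-V/def2-TZVP on geometries from B3LYP-D3(BJ)/def2-SVP in the gas phase and a barrier is counted from the reactant at its lowest located minimum. For the climb itself, the calculation arrives at a barrier that comes to 23.7 kcal/mol in electronic energy above the reactant at its lowest located minimum at ωB97M-V/def2-TZVP//B3LYP-D3(BJ)/def2-SVP in the gas phase. The blind forecast of 22.0 kcal/mol for the barrier in electronic energy above the reactant at its lowest located minimum at ωB97M-V/def2-TZVP//B3LYP-D3(BJ)/def2-SVP in the gas phase turned out 1.7 kcal/mol too low, which counts as a hit.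

From where else can the count start? The path has a minimum of its own at the reactant end, and that zero brings a barrier that comes to 23.7 kcal/mol in electronic energy above the minimum at the reactant end of the path at ωB97M-V/def2-TZVP//B3LYP-D3(BJ)/def2-SVP in the gas phase.

Next comes the level of theory. Level after level on the same structures (the saddle point and the minima on both sides, from B3LYP-D3(BJ)/def2-SVP), the barrier in electronic energy above the reactant at its lowest located minimum in the gas phase reads 24.5 kcal/mol at B3LYP-D3(BJ)/def2-SVP, 27.3 kcal/mol at M06-2X/def2-TZVP, 23.7 kcal/mol at PBE0-D3(BJ)/def2-TZVP, 25.8 kcal/mol at ωB97X-D/def2-SVP and 23.7 kcal/mol at ωB97M-V/def2-TZVP. One comparison with the geometry's own level runs like this: with B3LYP-D3(BJ)/def2-SVP as the reference, M06-2X/def2-TZVP//B3LYP-D3(BJ)/def2-SVP gives a barrier, counted from the reactant at its lowest located minimum, that is 2.8 kcal/mol higher, in electronic energy in the gas phase. A second comparison of the same sort is this one: with B3LYP-D3(BJ)/def2-SVP as the reference, ωB97X-D/def2-SVP//B3LYP-D3(BJ)/def2-SVP gives a barrier, counted from the reactant at its lowest located minimum, that is 1.3 kcal/mol higher, in electronic energy in the gas phase. A third completes the set: with B3LYP-D3(BJ)/def2-SVP as the reference, PBE0-D3(BJ)/def2-TZVP//B3LYP-D3(BJ)/def2-SVP moves the barrier, counted from the reactant at its lowest located minimum, by no more than 0.8 kcal/mol, in electronic energy in the gas phase: the two values count as about the same.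

Where does the step lead? The closure ends with a reaction energy of -0.1 kcal/mol in electronic energy between the minima at the two ends of the path at ωB97M-V/def2-TZVP//B3LYP-D3(BJ)/def2-SVP in the gas phase. The path shows a reaction energy of 5.3 kcal/mol in electronic energy between the minima at the two ends of the path at B3LYP-D3(BJ)/def2-SVP in the gas phase. The step has a reaction energy of -0.1 kcal/mol in electronic energy between the reactant and the product, each at its lowest located minimum at ωB97M-V/def2-TZVP//B3LYP-D3(BJ)/def2-SVP in the gas phase. The blind forecast of -4.0 kcal/mol for the reaction energy in electronic energy between the reactant and the product, each at its lowest located minimum at ωB97M-V/def2-TZVP//B3LYP-D3(BJ)/def2-SVP in the gas phase turned out 3.9 kcal/mol too low.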